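Two reactions to keep side by side: `O=C1CC[N+:3](=[CH2:7])[N-:9]1.COC(OC)[CH:2]=[CH2:1]>>COC(OC)[C@@H:2]1[N:9]2C(=O)CC[N:3]2[CH2:7][CH2:1]1` and `O=C1CC[N+:3](=[CH2:7])[N-:9]1.COB(OC)[CH:2]=[CH2:1]>>COB(OC)[C@H:2]1[N:9]2C(=O)CC[N:3]2[CH2:7][CH2:1]1`.

The pair shown is made of two reactions of a single class: each time, from left to right as drawn, a 1,3-dipolar cycloaddition of an azomethine imine to an alkene.

The single change is the group on C2: the dimethoxymethyl member has a dimethoxymethyl group there, a carbon bearing two methoxy groups, and the dimethoxyboryl member has a dimethoxyboryl group, a boron bearing two methoxy groups. Each left-hand side holds two molecules. One, shared by both members, is a five-membered ring made of N3, N9, a carbonyl carbon and two methylene carbons; N3 carries the positive charge and a double bond out to the methylene carbon C7, and N9 carries the negative charge. The other is the alkene, with C1 as its methylene end and C2 as the carbon bearing the group. Each right-hand side holds one neutral molecule: two five-membered rings sharing the bond between the two nitrogens. Note for both members: C7-C1 and N9-C2 are the two new bonds on the right. C7-N3 drops to a single bond, and C1-C2 drops to a single bond. On the left, the group is bonded directly to C2, one of the atoms whose bonds change. On the right, it is still on that atom, now a ring carbon bonded to N9 and C1.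

At neither level is a structure relaxed again: reactants and products stand as optimised at B3LYP-D3(BJ)/def2-SVP; reaction energies are ranked with their signs, the more negative being the lower, and not ranked at 1.0 kcal/mol or less apart; neither the kind of energy nor the medium changes: each number is an electronic reaction energy in the gas phase; either member's reaction energy is a difference between the separate, relaxed molecules of the two sides: right-hand side less left-hand side.

The dimethoxymethyl member has a reaction energy of -38.9 kcal/mol at B3LYP/def2-SVP, the dimethoxyboryl member one of -36.1 kcal/mol; the two differ by 2.8 kcal/mol, with the dimethoxymethyl member the lower.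

At B3LYP-D3(BJ)/def2-SVP, -47.9 kcal/mol is computed as the reaction energy of the dimethoxymethyl member, -44.8 kcal/mol as that of the dimethoxyboryl member; the difference comes to 3.1 kcal/mol, and the lower value belongs to the dimethoxymethyl member.

Subtracting the dimethoxymethyl member's reaction energy from the dimethoxyboryl member's gives the energy of a formal exchange: the dimethoxyboryl member's reaction forwards, the dimethoxymethyl member's backwards.

The shifts from B3LYP/def2-SVP to B3LYP-D3(BJ)/def2-SVP are -9.0 kcal/mol (the dimethoxymethyl member) and -8.7 kcal/mol (the dimethoxyboryl member); with its sign, the difference is +2.8 kcal/mol before and +3.1 kcal/mol after the change, 0.3 kcal/mol apart.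

The count for this class covers 288 pairs built from 303 reactions: the median shift of a reaction energy is 8.4 kcal/mol in size, the median change of a difference 0.7 kcal/mol; eight in ten differences change by 1.4 kcal/mol or less; 199 pairs can be ranked at B3LYP/def2-SVP, and at B3LYP-D3(BJ)/def2-SVP the ranking is unchanged in 174, reversed in 2 and lost, as too close, in 23; the pairs counted for the class include this pair.

Given a further pair from this class, estimate the difference at B3LYP-D3(BJ)/def2-SVP by the one at B3LYP/def2-SVP; eight times out of ten the two lie within 1.4 kcal/mol; the lower member stays the lower in 174 of 199 pairs that can be ranked; single reaction energies are shifted at least twice as much, 8.4 kcal/mol against 0.7 kcal/mol in the median; the counts compare one setting with the other and give no verdict on either level.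

For this pair the rule is off by 0.3 kcal/mol, a miss within the 1.4 kcal/mol that covers eight pairs in ten; the ranking is the same both times: the dimethoxymethyl member lies lower at B3LYP/def2-SVP and at B3LYP-D3(BJ)/def2-SVP.

How often such an estimate holds was counted on some computed cases of the class; for further cases it may hold less often.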